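The question is this: for the step `[CH:1]#[N+:2][NH-:8].COc1cccc(C[C:7]#[CH:3])c1>>COc1cccc(C[c:7]2[nH:8][n:2][cH:1][cH:3]2)c1`, how high is the barrier, how long are the two forming bonds at the transition state, and where on the path does that transition state stand?

On seeing the structures the forecaster thought that a nitrile imine with no stabilising substituents would be a highly reactive dipole.

The step drawn here, read from left to right, is a 1,3-dipolar cycloaddition of a nitrile imine to an alkyne.

Partner A is `[CH:1]#[N+:2][NH-:8]`, which bears C1, N2 and N8, and partner B is `[CH:3]#[C:7]Cc1cccc(OC)c1`, which bears C3 and C7. Read off the drawing, C1 is the carbon end of the dipole and carries one hydrogen, N2 is the middle atom with the positive formal charge, and N8 is the other end, with the negative formal charge and its own hydrogen. C3 is the terminal alkyne carbon with its hydrogen, and C7 is the inner alkyne carbon, joined to the methylene that links it to the methoxy-substituted benzene ring. Two bonds form, C1-C3 and N8-C7. The product is a five-membered ring running C7, N8, N2, C1, C3, with the methylene and its aryl group on C7 and the hydrogen still on N8.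

The forecaster reasoned that the new ring would make the step strongly exothermic. It reasoned that this should mean an early transition state. It expected a modest barrier above the complex of the two partners. The forecaster thought that C1 would be the softer and more nucleophilic end of the dipole. It thought that C3 would be the open end of the alkyne. For these reasons the forecaster expected the forming C1-C3 distance to be shorter than the forming N8-C7 distance.

Now the answer, starting with the geometry. The calculation locates a saddle point for the step, with a single imaginary frequency of 413i cm-1. The path runs in one stage. The optimised structure has a C1-C3 distance of 2.31 Å at the transition state, and the forecast of 2.22 Å for C1-C3 was 0.09 Å too short, which counts as a hit. On the nitrogen side the structure has an N8-C7 distance of 2.44 Å, and the forecast of 2.42 Å for N8-C7 was 0.02 Å too short, which counts as a hit. Of the stretching of the two forming bonds in the imaginary mode, C1-C3 makes up 69%.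

How far have the bonds come at this point? Here the bond orders are of Wiberg's kind, in the IAO basis and the charges are IAO charges, at B3LYP-D3(BJ)/def2-SVP. The two new bonds show a bond order of 0.25 for C1-C3 at the transition state and a bond order of 0.18 for N8-C7. Among the bonds already present in the partners, the same structure has a bond order of 1.50 for N2-N8, a bond order of 2.12 for C1-N2 and a bond order of 2.63 for C3-C7. C1-C3 stands at 18% of its change in bond order, and N8-C7 stands at 15% of its change in bond order. The two forming bonds have made 17% of their change in bond order on average. The blind forecast that the transition state would be early holds: this is an early transition state.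

How high is the climb to this structure? For the energies, here the level is ωB97M-V/def2-TZVP//B3LYP-D3(BJ)/def2-SVP in the gas phase, energies are told in enthalpy and a barrier is measured from the complex of the two partners, save where something else is named. The step as a whole comes with a -102.1 kcal/mol reaction energy between the minima at the two ends of the path, in enthalpy at ωB97M-V/def2-TZVP//B3LYP-D3(BJ)/def2-SVP in the gas phase. Turning to the cost of distortion, the electronic distortion energy of partner A at B3LYP-D3(BJ)/def2-SVP in the gas phase, 10.7 kcal/mol, is larger than that of partner B, 5.5 kcal/mol. On the orbital side, the gap from the HOMO of partner B to the LUMO of partner A at B3LYP-D3(BJ)/def2-SVP, 5.4 eV, is smaller than the gap from the HOMO of partner A to the LUMO of partner B at B3LYP-D3(BJ)/def2-SVP, 6.3 eV. For the barrier itself, level after level on the same structures (the saddle point and the minima on both sides, from B3LYP-D3(BJ)/def2-SVP), the barrier in enthalpy above the complex of the two partners in the gas phase reads 11.5 kcal/mol at B3LYP-D3(BJ)/def2-SVP, 10.4 kcal/mol at B3LYP-D3(BJ)/6-31G(d), 12.3 kcal/mol at M06-2X/6-31G(d), 14.5 kcal/mol at M06-2X/def2-TZVP and 13.2 kcal/mol at ωB97M-V/def2-TZVP. The blind forecast of 11.0 kcal/mol for the barrier in enthalpy above the complex of the two partners at ωB97M-V/def2-TZVP//B3LYP-D3(BJ)/def2-SVP in the gas phase was 2.2 kcal/mol too low.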